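`CC(C)(C)/[CH:4]=[CH:8]/[CH:3]=[CH2:7].FC[CH:1]=[O:9]>>CC(C)(C)[C@@H:4]1[CH:8]=[CH:3][CH2:7][C@@H:1](CF)[O:9]1`

`[CH2:7]=[CH:3][CH:8]=[CH2:4].FC[CH:1]=[O:9]>>FC[C@@H:1]1[CH2:7][CH:3]=[CH:8][CH2:4][O:9]1`

The two reactions shown share their class: either one, taken from left to right as drawn, is a hetero-Diels-Alder reaction of a diene with a heterodienophile.

A single group separates the two reactions: C4 carries a tert-butyl group in the tert-butyl member and a hydrogen atom in the hydrogen member. Two molecules stand on the left-hand side of each reaction. One is a diene, the carbon chain C7, C3, C8, C4, with double bonds between C7 and C3 and between C8 and C4. The other, the same molecule in both members, is an aldehyde whose C1 is double-bonded to O9 and bears a fluoromethyl group. One molecule stands on each right-hand side: a six-membered ring of O9, C1, C7, C3, C8 and C4, with the fluoromethyl group on C1. Two bonds are new on that side: C7-C1 forms, and C4-O9 forms. C7-C3 drops to a single bond, C8-C4 drops to a single bond, C1-O9 drops to a single bond, and C3-C8 rises to a double bond. The changed group thus sits directly on an atom whose bonds change. On the left-hand side, its C4 is a terminal carbon of the diene, double-bonded to C8. On the right-hand side, its C4 is a ring atom bonded to O9 and C8.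

A difference of 1.0 kcal/mol or less is too close to call; above that, the lower reaction energy is the more negative or less positive one; at neither level is a structure relaxed again: reactants and products stand as optimised at B3LYP-D3(BJ)/def2-SVP; neither the kind of energy nor the medium changes: each number is an electronic reaction energy in the gas phase; right-hand side less left-hand side, taken between the separate, relaxed molecules of the two sides: that is either member's reaction energy.

Taken at B3LYP/def2-SVP, the reaction energy is -21.9 kcal/mol in the tert-butyl member's case and -24.7 kcal/mol in the hydrogen member's; the hydrogen member's reaction energy is the lower of the two, by 2.8 kcal/mol.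

The tert-butyl member has a reaction energy of -30.0 kcal/mol at B3LYP-D3(BJ)/def2-SVP, the hydrogen member one of -30.0 kcal/mol; the two are the same to the tenth: too close to call.

The hydrogen member's reaction energy less the tert-butyl member's equals the energy of an exchange on paper, in which the hydrogen member's reaction runs forwards and the tert-butyl member's backwards.

Between B3LYP/def2-SVP and B3LYP-D3(BJ)/def2-SVP the shifts in reaction energy are -8.1 kcal/mol for the tert-butyl member, -5.3 kcal/mol for the hydrogen member; that takes the difference from -2.8 kcal/mol to 0.0 kcal/mol: a change of 2.8 kcal/mol.

For 1,499 counted pairs from 1,358 reactions of the class, a reaction energy shifts by 6.8 kcal/mol in the median, a difference by 0.4 kcal/mol (sizes only); eight in ten differences change by 1.3 kcal/mol at most; of 1,148 pairs with a lower member at B3LYP/def2-SVP, that member is still the lower at B3LYP-D3(BJ)/def2-SVP in 1,013, the other one in 6, and the call is too close in 129; this pair was itself counted for the class.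

In the case of one more pair from this class, take the difference as it stands at B3LYP/def2-SVP and use that value at B3LYP-D3(BJ)/def2-SVP: eight pairs out of ten stay within 1.3 kcal/mol; the lower member stays the lower in 1,013 of 1,148 pairs that can be ranked; single reaction energies are shifted at least twice as much, 6.8 kcal/mol against 0.4 kcal/mol in the median; whether either level is right in itself, these counts do not say.

For this pair the rule is off by 2.8 kcal/mol, a miss outside the 1.3 kcal/mol that covers eight pairs in ten; at B3LYP/def2-SVP the lower reaction energy belongs to the hydrogen member; at B3LYP-D3(BJ)/def2-SVP the call is too close.

How often such an estimate holds was counted on some computed cases of the class; for further cases it may hold less often.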